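The formyl member: `O=C[C@H:3]1[CH2:5][C:7](=O)[O:1]1>>O=C[CH:3]=[CH2:5].O=[C:7]=[O:1]`. The 4-bromophenyl member: `O=[C:7]1[CH2:5][C@H:3](c2ccc(Br)cc2)[O:1]1>>O=[C:7]=[O:1].Brc1ccc([CH:3]=[CH2:5])cc1`. The pair shown is made of two reactions of a single class: each time, from left to right as drawn, a loss of carbon dioxide from a beta-lactone ([2+2] cycloreversion to an alkene).

The single change between the two starting lactones is the group on C3: the formyl member has a formyl group there, the 4-bromophenyl member a 4-bromophenyl group. On the left-hand side of each reaction stands one molecule, a four-membered ring of O1, C3, C5 and C7, in which C7 is a carbonyl carbon with a second oxygen outside the ring. On the right-hand side stand two molecules: carbon dioxide, made of C7, O1 and that second oxygen, and an alkene made around C3 and C5. The bond changes are the same for both members. C5-C7 breaks and C3-O1 breaks, which opens the ring. C3-C5 rises to a double bond, and O1-C7 rises to a double bond. The changed group sits on C3, an atom whose bonds change, on both sides of the arrow. In the formyl member, the carbonyl carbon of the group is bonded directly to C3. In the 4-bromophenyl member, a benzene ring carbon is bonded directly to C3, and the bromine stands further off, on the ring carbon opposite.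

Right-hand side less left-hand side, taken between the separate, relaxed molecules of the two sides: that is either member's reaction energy; which member has the lower, that is the more negative, reaction energy is said only for differences above 1.0 kcal/mol; reactants and products keep the structures optimised at B3LYP-D3(BJ)/def2-SVP, at whichever level their energy is computed; the four reaction energies are electronic energies, computed for the gas phase. Taken at B3LYP-D3(BJ)/def2-SVP, the reaction energy is -15.3 kcal/mol in the formyl member's case and -11.7 kcal/mol in the 4-bromophenyl member's; the formyl member's reaction energy is the lower of the two, by 3.6 kcal/mol. At B3LYP-D3(BJ)/def2-TZVP, -20.4 kcal/mol is computed as the reaction energy of the formyl member, -16.9 kcal/mol as that of the 4-bromophenyl member: a difference of 3.5 kcal/mol, and the formyl member lies lower. Subtracting the formyl member's reaction energy from the 4-bromophenyl member's gives the energy of a formal exchange: the 4-bromophenyl member's reaction forwards, the formyl member's backwards. Putting B3LYP-D3(BJ)/def2-TZVP in place of B3LYP-D3(BJ)/def2-SVP shifts the formyl member's reaction energy by -5.1 kcal/mol and the 4-bromophenyl member's by -5.2 kcal/mol; with its sign, the difference is +3.6 kcal/mol before and +3.5 kcal/mol after the change, 0.1 kcal/mol apart. Within the class (196 counted pairs from 106 reactions), signs aside, the median is 5.7 kcal/mol for a reaction energy's shift and 0.3 kcal/mol for a difference's change, and 0.6 kcal/mol bounds the change in eight pairs out of ten; of 140 pairs with a lower member at B3LYP-D3(BJ)/def2-SVP, that member is still the lower at B3LYP-D3(BJ)/def2-TZVP in 133, the other one in none, and the call is too close in 7; this pair is one of the pairs counted for the class. Looking ahead to the next pair of this class, the difference at B3LYP-D3(BJ)/def2-SVP serves as the estimate at B3LYP-D3(BJ)/def2-TZVP, to within 0.6 kcal/mol eight times out of ten; the lower member stays the lower in 133 of 140 pairs that can be ranked; a difference changes by 0.3 kcal/mol in the median, a reaction energy on its own shifts by 5.7 kcal/mol: at least twice as much; what is measured is the change of level, not the error of either level. Carried over unchanged, this pair's difference would be off by 0.1 kcal/mol, within the 0.6 kcal/mol allowed; at B3LYP-D3(BJ)/def2-SVP as at B3LYP-D3(BJ)/def2-TZVP, the lower reaction energy belongs to the formyl member.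

How often such an estimate holds was counted on some computed cases of the class; for further cases it may hold less often.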